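`C1CC1[C:4]1=[CH:6][CH2:7][CH2:8]1`

Take four bonds, C8-C7, C8-C4, C6-C7 and C4-C6, and find them in the reaction as drawn: `C1CC1[C:4]1=[CH:6][CH2:7][CH2:8]1>>C1CC1[C:4]([CH:6]=[CH2:7])=[CH2:8]`. As drawn, from left to right, this step is an electrocyclic ring opening of a cyclobutene.

What do you have on the left? The reactant is a cyclobutene: a four-membered carbon ring with one double bond in it. Its ring atoms are C4, C6, C7 and C8, joined in that order, and C8 is bonded back to C4. The double bond is C4-C6. C7 and C8 are the two methylene carbons of the ring, and C6 carries one hydrogen. And C4? It carries no hydrogen; it carries the substituent, a cyclopropyl group.

What do you have on the right? An open chain of the same four carbons, now running C8, C4, C6, C7. This is a diene: two double bonds joined by a single bond, with a methylene carbon at each end of the chain.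

Now go through the bonds one at a time, and do it with both structures in front of you. Which bond breaks? C8-C7 breaks, the ring bond between the two methylene carbons. Which bond forms? You will find none: every pair of atoms bonded on the right is bonded on the left as well. The other three bonds change their order. C8-C4 rises to a double bond. C6-C7 rises to a double bond. C4-C6 drops to a single bond. So one bond is lost, and three bonds change order.

What sits on these atoms? Read the two ends of the breaking bond, and you see that C7 and C8 each carry two hydrogens on both sides of the arrow. Neither of them bears a substituent. C8 is bonded to C4, and C7 is bonded to C6, so the neighbours of the breaking bond differ: C6 bears its hydrogen, and C4 bears the cyclopropyl group. That group stays on C4 from left to right, and none of its own bonds stands among the four you started with. In the product, C4 and C6 are the two inner carbons of the diene, and C4 is the one with the cyclopropyl group.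

Counted from the minimum at the reactant end of the path, the energies are electronic, at B3LYP-D3(BJ)/def2-SVP in the gas phase; how far a bond has come is measured by the share made of its change in Wiberg bond order from end to end of the path. This step's barrier is 35.7 kcal/mol and its reaction energy -6.6 kcal/mol. The saddle point has C8-C7 at 2.14 Å (bond order 0.62). The breaking bond has come 40% of its way at the saddle point; the 210 steps of its class computed alike show a median of 45%, eight of ten between 41% and 49%: this step lies at the lower edge of that span. Halved at the median of their reaction energies, -9.5 kcal/mol, these steps show a median of 46% at the saddle points of the more downhill half and of 43% in the other half: in this class the two halves do not part clearly; this step is of the less downhill half. From class to class: of the 87 classes computed alike, the third whose median reaction energies are the most downhill (-107.9 kcal/mol to -31.5 kcal/mol) has its classes' saddle points at a median of 27%, the middle third 39%, the third at the uphill end (-9.5 kcal/mol to +39.7 kcal/mol) 51%; this step's class, at -9.5 kcal/mol, is of the last third; for related steps textbooks know this direction, the more downhill the earlier the saddle point, as the Hammond postulate.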